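Let us put both partners on the board and read off what sits around the reacting atoms. The first is `C[C:9]#[N+:1][O-:8]`: a chain of three reacting atoms, C9, N1 and O8, with a methyl group on C9, a formal positive charge on N1 and a formal negative charge on O8. The second is `C[C:5](C)=[CH2:6]`: an alkene in which C5 carries two methyl groups and C6 is a plain methylene end. The product is `C[C:9]1=[N:1][O:8][CH2:6][C:5]1(C)C`, a five-membered ring in which C9 is joined to the carbon that bears the two methyl groups, and O8 is joined to the methylene carbon.

So the bookkeeping is short. C9-C5 forms and O8-C6 forms. As drawn, the triple bond C9-N1 drops to a double bond. Likewise C5-C6 drops to a single bond. At the transition state the reacting atoms form a ring of five atoms.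

What do we want to know? Where do the atoms stand at the reactant end of the stretch in which the bonds change, and what is the energy there? How high is the top, and where on that stretch does it lie? Do the bond changes come in one go or in separate phases? And where do the two new bonds stand at the product end?

Two conventions, so that we all read the numbers alike. On the bonds, by bond order is meant the Wiberg bond order in the IAO basis. On the energies, what follows is electronic energy at B3LYP-D3(BJ)/def2-SVP in the gas phase wherever nothing else is named, with each barrier counted from the complex of the two partners.

We start at the reactant end and look at the two gaps that have to close, carbon to carbon on one side and oxygen to carbon on the other. In the calculation, at 4% of the stretch of the path in which the bonds change the electronic energy at B3LYP-D3(BJ)/def2-SVP in the gas phase is 12.6 kcal/mol above the complex of the two partners, with C9-C5 at 2.59 Å (bond order 0.06), O8-C6 at 2.51 Å (0.06).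

Next we look for the top of the profile. The computed path shows a 19.6 kcal/mol barrier in electronic energy above the complex of the two partners at B3LYP-D3(BJ)/def2-SVP in the gas phase. On the same geometries, a second level yields a 22.5 kcal/mol barrier in electronic energy above the complex of the two partners at ωB97M-V/def2-TZVP//B3LYP-D3(BJ)/def2-SVP in the gas phase.

Where on the stretch is that top? We find that the transition state comes at 34% of the stretch of the path in which the bonds change. Going by the bond orders, judged by how far the bond changes have come, the transition state is early.

Now the question of how the changes are spread out along the way. As for the overall form, along the path the bonds change in one stage. For the carbon-carbon contact, C9-C5 reaches half of its change at 47% of the stretch of the path in which the bonds change. For the oxygen-carbon contact, O8-C6 reaches half of its change at 53% of that stretch.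

What remains is the product end. There we look once again at the two bonds that close the ring, and at the energy relative to our starting complex. Close to the finished ring, at 98% of the stretch of the path in which the bonds change the electronic energy at B3LYP-D3(BJ)/def2-SVP in the gas phase is 24.9 kcal/mol below the complex of the two partners, with C9-C5 at 1.59 Å (bond order 0.93), O8-C6 at 1.62 Å (0.86).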